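`[H]/N=C(/N)[N@@H+:9]([O-:5])[CH:8]=C`

Three atoms carry the whole change at the saddle point: N9, O5 and C8 form a ring of three atoms there, and every bond that is made or lost lies between them. The starting material is `[H]/N=C(/N)[N@@H+:9]([O-:5])[CH:8]=C`. N9 bears a formal positive charge and holds four partners: a hydrogen, the amidine carbon, the negatively charged oxygen O5 and the vinyl carbon C8. In the product `[H]/N=C(/N)[NH:9][O:5][CH:8]=C` both formal charges are gone, and the vinyl group sits on oxygen. Reading one drawing against the other, C8-O5 forms and N9-C8 breaks, while N9 and O5 stay joined throughout. The vinyl group simply steps from nitrogen to the neighbouring oxygen.

For somebody who wants to use such a result, the practical question is how high the pass between these two structures lies, and how much that figure depends on the method chosen to evaluate it. The saddle point and the minima on both sides were optimised at one level only; each other level is a single point on those geometries. To fix the terms, the level is B3LYP-D3(BJ)/def2-SVP in the gas phase and the energies are given in electronic energy, unless something else is named; a barrier is counted from the minimum at the reactant end of the path.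

What happens to the barrier when the level changes? How far does the number move, and in which direction? Two shifts are at hand for this saddle point. Taking them one after another, going from B3LYP-D3(BJ)/def2-SVP to M06-2X/def2-TZVP//B3LYP-D3(BJ)/def2-SVP, in electronic energy in the gas phase, raises the barrier, counted from the minimum at the reactant end of the path, by 1.6 kcal/mol. For the other of the two, going from B3LYP-D3(BJ)/def2-SVP to ωB97M-V/def2-TZVP//B3LYP-D3(BJ)/def2-SVP, in electronic energy in the gas phase, raises the barrier, counted from the minimum at the reactant end of the path, by 1.6 kcal/mol.

Now the heights themselves. At the level of the geometry the vinyl shift has a barrier of 33.0 kcal/mol in electronic energy above the minimum at the reactant end of the path at B3LYP-D3(BJ)/def2-SVP in the gas phase. A single point with the dispersion term left out yields a barrier of 32.0 kcal/mol in electronic energy above the minimum at the reactant end of the path at B3LYP/def2-SVP//B3LYP-D3(BJ)/def2-SVP in the gas phase. Next in the series comes a barrier of 34.6 kcal/mol in electronic energy above the minimum at the reactant end of the path at M06-2X/def2-TZVP//B3LYP-D3(BJ)/def2-SVP in the gas phase. The remaining single point leads to a barrier of 34.6 kcal/mol in electronic energy above the minimum at the reactant end of the path at ωB97M-V/def2-TZVP//B3LYP-D3(BJ)/def2-SVP in the gas phase.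

And what does the step return once C8 has arrived on O5? This is asked from minimum to minimum, in the same order of levels. The geometry's own level has a -25.5 kcal/mol reaction energy in electronic energy between the minima at the two ends of the path at B3LYP-D3(BJ)/def2-SVP in the gas phase. Leaving the dispersion term out leads to a -27.8 kcal/mol reaction energy in electronic energy between the minima at the two ends of the path at B3LYP/def2-SVP//B3LYP-D3(BJ)/def2-SVP in the gas phase. The third entry is a -23.3 kcal/mol reaction energy in electronic energy between the minima at the two ends of the path at M06-2X/def2-TZVP//B3LYP-D3(BJ)/def2-SVP in the gas phase. The series closes with a -23.4 kcal/mol reaction energy in electronic energy between the minima at the two ends of the path at ωB97M-V/def2-TZVP//B3LYP-D3(BJ)/def2-SVP in the gas phase.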